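`CC(C)Cc1cc[c:9](-[c:3]2[n:6][o:2][c:8](=O)[o:1]2)s1`

The question is how high the barrier of this step stands, and what that height means in each kind of energy that can be quoted for it.

A thiophene ring carries a five-membered ring on one carbon next to sulfur and an isobutyl group on the other carbon next to sulfur. The carbon that bears the five-membered ring is C9. It is bonded to C3, and the ring runs from C3 through N6, O2 and C8 to O1 and back to C3. C8 also carries a carbonyl oxygen. The reaction as drawn is `CC(C)Cc1cc[c:9](-[c:3]2[n:6][o:2][c:8](=O)[o:1]2)s1>>CC(C)Cc1cc[c:9]([N:6]=[C:3]=[O:1])s1.O=[C:8]=[O:2]`.

As drawn, from left to right, this step is a loss of carbon dioxide from a dioxazolone to an isocyanate (the Lossen type).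

Read against the product side, C9-C3, N6-O2 and C8-O1 break and C9-N6 forms. C3-O1 rises to a double bond in the isocyanate, and O2-C8 gains double-bond character in the carbon dioxide that leaves.

The forecaster pictured one synchronous event in which C9 shifted from C3 to N6 as carbon dioxide left. It reasoned that the number of bonds breaking at once would push the barrier up. The forecaster argued that the thiophene ring would migrate readily by bridging C3 and N6. It thought that this single event would stay clear of the energy needed to snap the nitrogen-oxygen bond alone. For the overall energy the forecaster reasoned that trading a ring with a weak nitrogen-oxygen bond for two very stable molecules should make the step strongly downhill.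

For the numbers, what follows is electronic energy at ωB97M-V/def2-TZVP on geometries from B3LYP-D3(BJ)/def2-SVP in the gas phase, with each barrier counted from the reactant at its lowest located minimum, wherever nothing else is named. The calculation finds a 44.0 kcal/mol barrier at ωB97M-V/def2-TZVP//B3LYP-D3(BJ)/def2-SVP in the gas phase, in electronic energy, above the reactant at its lowest located minimum. The blind forecast of 35.0 kcal/mol for the barrier in electronic energy above the reactant at its lowest located minimum at ωB97M-V/def2-TZVP//B3LYP-D3(BJ)/def2-SVP in the gas phase turned out 9.0 kcal/mol too low.

Zero-point energy is the next term, and with it the step has a 41.1 kcal/mol barrier at ωB97M-V/def2-TZVP//B3LYP-D3(BJ)/def2-SVP in the gas phase, in electronic energy with zero-point energy, above the reactant at its lowest located minimum. The enthalpy of activation is the difference in enthalpy between the saddle point and the reactant, the heat taken up in reaching the saddle point at constant pressure. In enthalpy the step shows a 41.7 kcal/mol barrier at ωB97M-V/def2-TZVP//B3LYP-D3(BJ)/def2-SVP in the gas phase, in enthalpy, above the reactant at its lowest located minimum. Free energy with every mode harmonic gives a 40.1 kcal/mol barrier at ωB97M-V/def2-TZVP//B3LYP-D3(BJ)/def2-SVP in the gas phase, in free energy (harmonic, 1 atm), above the reactant at its lowest located minimum. Treating the low modes after Grimme gives a 40.4 kcal/mol barrier at ωB97M-V/def2-TZVP//B3LYP-D3(BJ)/def2-SVP in the gas phase, in free energy (low modes after Grimme, 1 atm), above the reactant at its lowest located minimum. For the molar standard state the harmonic treatment has a 40.1 kcal/mol barrier at ωB97M-V/def2-TZVP//B3LYP-D3(BJ)/def2-SVP in the gas phase, in free energy (harmonic, 1 M), above the reactant at its lowest located minimum, and the low-mode treatment has a 40.4 kcal/mol barrier at ωB97M-V/def2-TZVP//B3LYP-D3(BJ)/def2-SVP in the gas phase, in free energy (low modes after Grimme, 1 M), above the reactant at its lowest located minimum.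

The minimum at the reactant end of the path is a second place to start the count, and from there the step has a 43.3 kcal/mol barrier at ωB97M-V/def2-TZVP//B3LYP-D3(BJ)/def2-SVP in the gas phase, in electronic energy, above the minimum at the reactant end of the path.

Where the step leads is the last question. The path ends with a reaction energy of -38.1 kcal/mol at ωB97M-V/def2-TZVP//B3LYP-D3(BJ)/def2-SVP in the gas phase, in electronic energy, between the minima at the two ends of the path. The same path shows a reaction energy of -43.2 kcal/mol at B3LYP-D3(BJ)/def2-SVP in the gas phase, in electronic energy, between the minima at the two ends of the path. The two sides show a reaction energy of -35.0 kcal/mol at ωB97M-V/def2-TZVP//B3LYP-D3(BJ)/def2-SVP in the gas phase, in electronic energy, between the separate, relaxed molecules of the two sides. The blind forecast of -58.0 kcal/mol for the reaction energy in electronic energy between the separate, relaxed molecules of the two sides at ωB97M-V/def2-TZVP//B3LYP-D3(BJ)/def2-SVP in the gas phase turned out 23.0 kcal/mol too low.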